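Bonds to make and break in `C[C:6](=O)[O:9]/[C:2](C)=[CH:8]\[C:7](C)=[N:4]\c1ccncc1>>C[C:6](=O)[N:4](c1ccncc1)/[C:7](C)=[CH:8]\[C:2](C)=[O:9]`: N4-C6 forms and O9-C6 breaks. C6 is the acetyl carbon. It keeps its methyl group and its carbonyl oxygen on both sides of the arrow, so what travels is the whole acetyl group, from O9 to N4.

Now read the chain between those two ends. In the reactant, O9 is singly bonded to C2, C2 is double-bonded to C8, C8 is singly bonded to C7, and C7 is double-bonded to N4. N4 also carries the pyridyl ring, a six-membered ring with one ring nitrogen. C2 and C7 each bear a methyl group, and C8 bears the one hydrogen of the chain. So the reactant is an enol ester at the O9 end and an imine at the N4 end.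

Take C6 off O9 and O9 has to find its second bond in C2: C2-O9 rises to a double bond. C8-C2 then drops to a single bond. C7-C8 rises to a double bond, and N4-C7 drops to a single bond, which leaves N4 free to take C6.

In the product, O9 is a ketone oxygen on C2, C7 and C8 are joined by the double bond, and N4 has three single bonds: to C7, to C6 and to the pyridyl ring. Tally for the step: one bond forms, one breaks, and four change order.

No structure was relaxed in a solvent: each number there rests on single points at the gas-phase geometries and is set against the gas phase; energies are electronic, at B3LYP-D3(BJ)/def2-SVP, the barrier counted from the minimum at the reactant end of the path; 0.5 kcal/mol or less counts as about the same.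

The step runs from the minimum with the acetyl group on O9 to the minimum with it on N4.

For this acetyl transfer the calculation gives a barrier of 8.5 kcal/mol in the gas phase.

For acetonitrile, the conductor-like model lowers the barrier by 1.4 kcal/mol; SMD lowers it by 1.2 kcal/mol.

For toluene, the conductor-like model lowers the barrier by 0.7 kcal/mol; SMD lowers it by 0.6 kcal/mol.

Of the two solvents in the conductor-like model, acetonitrile gives the lower barrier, by 0.7 kcal/mol.

Charges are IAO charges.

The labelled atoms are the acetyl carbon C6, the oxygen O9, the chain carbons C2, C8 and C7, and the imine nitrogen N4; at them N4-C6 forms, O9-C6 breaks, C7-C8 and C2-O9 rise to double bonds, and N4-C7 and C8-C2 drop to single bonds.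

The labelled atoms bear about as much charge, whatever its sign, at the transition state as at the reactant end of the path.

Take 100 steps computed alike whose labelled atoms bear about as much charge, signs aside, at the transition state: acetonitrile in the conductor-like model lowers the barrier in 47 of them, leaves it about the same in 35 and raises it in 18; this step is among the 47 with the lower barrier; in SMD acetonitrile lowers this step's barrier.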